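`O=[C:10]1[C@@H:9]2[CH:2]=[C:4](c3ccccc3)[C@H:6]([O:3]1)[C:8](C(F)(F)F)=[CH:7]2`

Two bonds have to break in this step, C9-C10 and C6-O3, and the drawing asks for none to be made between atoms that start apart. Take the reaction as drawn: `O=[C:10]1[C@@H:9]2[CH:2]=[C:4](c3ccccc3)[C@H:6]([O:3]1)[C:8](C(F)(F)F)=[CH:7]2>>O=[C:10]=[O:3].FC(F)(F)[c:8]1[cH:6][c:4](-c2ccccc2)[cH:2][cH:9][cH:7]1`. As drawn, from left to right, this step is a retro-Diels-Alder loss of carbon dioxide from the bicyclic adduct of a 2-pyrone and an alkyne.

Now read the reactant with me. You have a six-membered carbon ring, C9, C2, C4, C6, C8, C7, with its double bonds at C2-C4 and C7-C8. The phenyl group stands on C4 and the trifluoromethyl group on C8. What lies between those two carbons? C6, and that relation between the two groups carries over into the product ring. C9 and C6 stand opposite each other in the ring, and a bridge of two atoms, C10 and O3, joins them. C10 also carries the carbonyl oxygen. Follow the bridge around and you find that C9, C10, O3, C6, C4, C2 close a second six-membered ring, while C9, C10, O3, C6, C8, C7 close a third.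

Now look across the arrow: one molecule on the left, two on the right. With C9-C10 and C6-O3 broken, the bridge leaves as carbon dioxide, O3-C10 rises to a double bond, and the six ring carbons remain as a benzene ring bearing the two groups.

You need two conventions for the numbers. What follows is electronic energy at B3LYP-D3(BJ)/def2-SVP in the gas phase wherever nothing else is named, with each barrier counted from the minimum at the reactant end of the path. Likewise, the bond orders are of Wiberg's kind, in the IAO basis and the charges are IAO charges.

Fix your eyes on C9-C10 and C6-O3. 27% into the stretch of the path in which the bonds change, the electronic energy at B3LYP-D3(BJ)/def2-SVP in the gas phase stands at 14.8 kcal/mol above the minimum at the reactant end of the path; C9-C10 is 1.72 Å long (bond order 0.71), C6-O3 is 1.82 Å long (0.59).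

Where does the transition state lie? The transition state comes at 36% of the stretch of the path in which the bonds change.

How high is the barrier? The climb comes out as a 16.2 kcal/mol barrier in electronic energy above the minimum at the reactant end of the path at B3LYP-D3(BJ)/def2-SVP in the gas phase. Right beside it stands a 20.6 kcal/mol barrier in electronic energy above the minimum at the reactant end of the path at ωB97M-V/def2-TZVP//B3LYP-D3(BJ)/def2-SVP in the gas phase.

How far have the two breaking bonds gone at that saddle point? The two breaking bonds have made 41% of their change in bond order at the transition state, on average: by that measure (under 40% early, over 60% late) it is central; where it lies on the way, in per cent of the stretch, is another measure. The path has a single stage.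

Then look again at C9-C10 and C6-O3. 50% into the stretch of the path in which the bonds change, the electronic energy at B3LYP-D3(BJ)/def2-SVP in the gas phase stands at 12.5 kcal/mol above the minimum at the reactant end of the path; C9-C10 is 1.92 Å long (bond order 0.43), C6-O3 is 2.02 Å long (0.27). At 50% of that stretch the path is not yet at its end: the energy there lies 65.4 kcal/mol above the minimum at the product end of the path. Over the whole step the calculation gives a reaction energy of -52.9 kcal/mol in electronic energy between the minima at the two ends of the path at B3LYP-D3(BJ)/def2-SVP in the gas phase.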